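Which groups sit at the reacting atoms of `C[C:4]([CH3:5])=[CH:2][N-:7][N+:9]#[C:6]c1cccc(Cl)c1>>C[C:4](=[CH2:5])/[CH:2]=[N:7]\[N:9]=[CH:6]\c1cccc(Cl)c1`? On the left, C6 carries a phenyl ring with a chlorine meta to C6, and C6 is triply bonded to N9. C5 is a methyl carbon on C4, and C4 carries a second methyl group as well.

As drawn, from left to right, this step is a [1,6] shift of hydrogen from a methyl group, cis to the dipole on the far carbon of the vinyl group, to the nitrile carbon of an N-vinyl nitrile imine, giving an azine. This shift is one of two rival steps of this nitrile imine, and this calculation does not show it to beat the other, ring closure to a 4H-pyrazole.

What is each molecule as drawn? The reactant bears a formal minus charge on N7 and a formal plus charge on N9; N7 is joined to C2, and C2 is double-bonded to C4. The product is neutral, with a chain that runs from C5 through C4, C2, N7 and N9 to C6.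

Which bonds change? H5 passes from C5 to C6: H5-C5 breaks and H5-C6 forms. C5-C4 rises to a double bond, C4-C2 drops to a single bond, and C2-N7 rises to a double bond. N9-C6, triple on the left, is double on the right.

What sits at these atoms in the product? C6 bears the former H5 and the chlorinated phenyl ring, and C5 is a methylene end on C4.

Every barrier is taken from the reactant at its lowest located minimum; nothing was optimised in a solvent model: the gas-phase geometries are kept, and the energy in such a model is computed on them as they are; all barriers rest on electronic energies from B3LYP-D3(BJ)/def2-SVP. This step's barrier stands at 25.0 kcal/mol in the gas phase and at 24.3 kcal/mol in a conductor-like polarizable continuum model of acetonitrile, and the shift is -0.7 kcal/mol. In the class as counted, 99 steps, the median of the shifts is -0.7 kcal/mol, and -1.1 kcal/mol to -0.3 kcal/mol is the span of eight in ten; this step, itself not counted, lies within that span. With a further step of the class in view, its barrier in the gas phase less 0.7 kcal/mol stands for the one in the conductor-like model of acetonitrile; the margin that goes with the estimate is 0.4 kcal/mol, the farthest that the span runs from its median; the margin speaks of the shift alone and leaves open whether the continuum model is right; more than half of the median shift is margin here (0.4 kcal/mol of 0.7 kcal/mol): the direction carries to a further step, the size much less so. For the step at hand, 25.0 kcal/mol less 0.7 kcal/mol gives 24.3 kcal/mol, the very value computed in the conductor-like model of acetonitrile, to the tenth; the barrier in the gas phase, left as it is, lies 0.7 kcal/mol from the value computed in the conductor-like model of acetonitrile.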